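`C[S:6]C.Cc1ccc([CH2:1][Br:5])cc1`

Let us start with what is on the board. S6 carries two methyl groups. The other molecule has a benzene ring with a methyl group and, opposite it, a methylene carbon. That methylene carbon is C1, and it carries Br5. We write the step as `C[S:6]C.Cc1ccc([CH2:1][Br:5])cc1>>Cc1ccc([CH2:1][S+:6](C)C)cc1.[Br-:5]`. Both partners on the left are drawn uncharged; on the right S6 bears a formal positive charge and three carbons, and Br5 stands alone as an anion. S6-C1 forms and C1-Br5 breaks.

The step drawn here, read from left to right, is a bimolecular alkylation of a sulfide by an alkyl halide to a sulfonium salt.

What would one expect from these structures alone? The forecaster pictured the sulfur attacking C1 from the side opposite the bromine. The forecaster reasoned that the ring should help carry the positive charge developing at C1, and that the medium should lower the cost of separating charge from neutral partners. The forecaster assumed that bromide would be a good leaving group. The forecaster concluded from this how high the barrier should stand. The forecaster argued that carbocation character at C1 should put the breaking of C1-Br5 ahead of the forming of S6-C1. It expected the transition state to be central. It also expected one smooth stage through one transition state.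

Now we turn to the calculation and walk the path from the reactant end. We need two conventions for that walk. Unless something else is named, an energy here is an electronic energy at B3LYP-D3(BJ)/ma-def2-SVP (with p functions on hydrogen) in a conductor-like polarizable continuum model of acetonitrile, and a barrier is counted from the complex of the two partners; the geometries were optimised in that medium too. By bond order is meant the Wiberg bond order in the IAO basis, by charge the IAO charge.

On the board we mark C1, the atom that both changing bonds share. Take those two bonds, S6-C1 and C1-Br5: 26% into the stretch of the path in which the bonds change, the electronic energy at B3LYP-D3(BJ)/ma-def2-SVP (with p functions on hydrogen) in a conductor-like polarizable continuum model of acetonitrile stands at 6.6 kcal/mol above the complex of the two partners; S6-C1 is 2.95 Å long (bond order 0.11), C1-Br5 is 2.41 Å long (0.59).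

Where does the transition state lie? The transition state comes at 44% of the stretch of the path in which the bonds change. The blind forecast that the transition state would be central holds: judged by how far the bond changes have come, the transition state is central.

Do S6-C1 and C1-Br5 change together, or one after the other? C1-Br5 is half changed at 36% of the stretch of the path in which the bonds change, and S6-C1 is half changed at 66% of that stretch. On the sequence, the blind forecast that C1-Br5 would change before S6-C1 along the path holds: along the path C1-Br5 changes before S6-C1.

How high is the saddle point? The climb comes out as a barrier of 7.8 kcal/mol in electronic energy above the complex of the two partners at B3LYP-D3(BJ)/ma-def2-SVP (with p functions on hydrogen) in a conductor-like polarizable continuum model of acetonitrile. Beside it stands a barrier of 16.0 kcal/mol in electronic energy above the complex of the two partners at ωB97M-V/def2-TZVP//B3LYP-D3(BJ)/ma-def2-SVP (with p functions on hydrogen) in a conductor-like polarizable continuum model of acetonitrile. Turning to the height, the blind forecast of 20.0 kcal/mol for the barrier in electronic energy above the complex of the two partners at B3LYP-D3(BJ)/ma-def2-SVP (with p functions on hydrogen) in a conductor-like polarizable continuum model of acetonitrile came out 12.2 kcal/mol too high. As for the shape of the path, the blind forecast that the path would run in one stage holds: the path has a single stage.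

Back to C1 and its neighbours S6 and Br5: 99% into the stretch of the path in which the bonds change, the electronic energy at B3LYP-D3(BJ)/ma-def2-SVP (with p functions on hydrogen) in a conductor-like polarizable continuum model of acetonitrile stands at 3.4 kcal/mol below the complex of the two partners; S6-C1 is 2.01 Å long (bond order 0.82), C1-Br5 is 3.22 Å long (0.03).

The point at 99% of that stretch is not the path's end: its energy stands 7.2 kcal/mol above the minimum at the product end of the path. The path as a whole has a -10.6 kcal/mol reaction energy in electronic energy between the minima at the two ends of the path at B3LYP-D3(BJ)/ma-def2-SVP (with p functions on hydrogen) in a conductor-like polarizable continuum model of acetonitrile.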